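`COC(=O)OC/[C:9]([CH2:6]OC(=O)OC)=[O+:2]/[O-:8]>>COC(=O)OC/[C:9](=[CH:6]\OC(=O)OC)[O:2][OH:8]`

`CCOC(=O)C/[C:9]([CH2:6]C(=O)OCC)=[O+:2]/[O-:8]>>CCOC(=O)C/[C:9](=[CH:6]\C(=O)OCC)[O:2][OH:8]`

As drawn, from left to right, either reaction is a 1,4-shift of a hydrogen from the syn alkyl group of a carbonyl oxide to its end oxygen.

The change between the two structures is the group on C6, and the same change is made on the other arm of C9. In the methoxycarbonyloxy member, C6 bears an oxygen that leads to a carbonyl carbon with a methoxy group on it. In the ethoxycarbonyl member, C6 bears the carbonyl carbon of an ester directly, with an ethoxy group on that carbon. Either way, the changed group stands right on a reacting atom, the carbon that gives up H6.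

Each reactant is a carbonyl oxide: C9 is doubly bonded to O2, O2 carries the positive charge and is singly bonded to O8, and O8 carries the negative charge. C9 has two arms, both methylene carbons. One of them is C6. The other carries the same group as C6 does in that member, and no bond forms or breaks there.

The drawn changes are the same for both members. H6-C6 breaks and H6-O8 forms. C6-C9 rises to a double bond, and C9-O2 drops to a single bond. The formal charges on O2 and O8 are gone in the product. Each product is a neutral vinyl hydroperoxide: O8 carries the former H6, O2 links O8 to C9, and C6 keeps one hydrogen and its group.

For either member a barrier is the height above the reactant at its lowest located minimum; the energies in both media rest on the geometries optimised in the gas phase; no lower barrier is named where the two lie within 1.0 kcal/mol; the numbers compared are electronic energies at B3LYP-D3(BJ)/def2-SVP.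

For the methoxycarbonyloxy member the barrier in the gas phase is 16.7 kcal/mol, for the ethoxycarbonyl member it is 11.8 kcal/mol; the gap is 4.9 kcal/mol, and the lower barrier is the ethoxycarbonyl member's.

In a conductor-like polarizable continuum model of toluene the calculation gives 17.5 kcal/mol for the methoxycarbonyloxy member and 12.8 kcal/mol for the ethoxycarbonyl member: the two lie 4.7 kcal/mol apart, and the ethoxycarbonyl member has the lower barrier.

Between the gas phase and the conductor-like model of toluene the two barriers move by +0.8 kcal/mol (the methoxycarbonyloxy member) and +1.0 kcal/mol (the ethoxycarbonyl member); the gap between the two, counted as the ethoxycarbonyl member's barrier less the methoxycarbonyloxy member's, changes from -4.9 kcal/mol to -4.7 kcal/mol, by 0.2 kcal/mol.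

With 82 pairs of 38 reactions of this class counted, barriers move by 1.1 kcal/mol in the median, gaps by 0.4 kcal/mol, each taken without its sign; in eight of ten pairs the gap moves by 1.0 kcal/mol at most; the order that is called in the gas phase, in 54 pairs, stands in the conductor-like model of toluene in 48, is turned round in none and is too close to call in 6; the count holds this pair too.

When a further pair of the class is taken up, the gap in the gas phase stands for the gap in the conductor-like model of toluene, give or take 1.0 kcal/mol in eight cases of ten; the barriers themselves move at least twice as far: 1.1 kcal/mol in the median against 0.4 kcal/mol; the 1.0 kcal/mol comes from the spread of the gaps' moves and holds nothing of the error of the continuum model.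

For this pair the gap's move is 0.2 kcal/mol: within the 1.0 kcal/mol of eight in ten; and the order stands: the lower barrier is the ethoxycarbonyl member's in the gas phase and in the conductor-like model of toluene.

How often such an estimate holds was counted on some computed cases of the class; for further cases it may hold less often.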